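`CO[C:3]#[CH:8].C[S:6][OH:2]>>CO[C:3](=[CH2:8])[S@@:6](C)=[O:2]`

`Fc1c(F)c(F)c([C:3]#[CH:8])c(F)c1F.C[S:6][OH:2]>>C[S@:6]([C:3](c1c(F)c(F)c(F)c(F)c1F)=[CH2:8])=[O:2]`

Each of the two reactions drawn here, read from left to right, is a syn addition of a sulfenic acid to an alkyne over five centres, giving the vinyl sulfoxide.

The same in both reactions is the sulfenic acid, `C[S:6][OH:2]`: a methyl group on the sulfur S6, and on S6 the oxygen O2, which carries the hydrogen H2. Also the same is the working end of the other partner, a terminal alkyne: C3 and C8 are joined by a triple bond, and C8 carries one hydrogen and nothing else. The bond changes are the same too: C8-H2 forms, C3-S6 forms and O2-H2 breaks, so two new bonds appear and one is lost. H2 ends up on the open end of the alkyne, and the sulfur on the carbon that bears the group. C8-C3 is a double bond in the product, and S6-O2 goes from a single to a double bond.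

The one group that differs sits directly on C3, an atom that takes on a new bond. The methoxy member, `[CH:8]#[C:3]OC`, has a methoxy group there, joined to C3 through its oxygen. The pentafluorophenyl member, `[CH:8]#[C:3]c1c(F)c(F)c(F)c(F)c1F`, has a pentafluorophenyl group there, a benzene ring with fluorine on all five free positions, joined to C3 through a ring carbon.

In each product C8 is a methylene end holding the former H2 and its original hydrogen, and C3 carries S6 and the group. S6 keeps its methyl group and O2, which is now the sulfoxide oxygen. The methoxy member gives `C=C(OC)[S@@](C)=O`, the pentafluorophenyl member `C=C(c1c(F)c(F)c(F)c(F)c1F)[S@@](C)=O`.

Both kinds of energy are asked on one set of geometries, optimised at B3LYP-D3(BJ)/def2-SVP, with the harmonic frequencies from there; the barriers are told at B3LYP-D3(BJ)/def2-SVP, in the gas phase, all of them; a barrier means, for both members, the height above the separated molecules; no lower barrier is named where the two lie within 1.0 kcal/mol; 298.15 K and 1 atm, ideal gas, are the conditions of the free energies; from two separated molecules a barrier in free energy also counts the free motion that is lost when the two move as one at the saddle point, which the electronic energy leaves out.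

In electronic energy, the methoxy member has a barrier of 2.8 kcal/mol and the pentafluorophenyl member one of 5.7 kcal/mol: the two lie 2.9 kcal/mol apart, and the methoxy member has the lower barrier.

The methoxy member comes to a barrier of 13.5 kcal/mol in free energy, the pentafluorophenyl member to one of 15.2 kcal/mol; the gap is 1.7 kcal/mol, and the lower barrier is the methoxy member's.

From electronic energy to free energy the methoxy member's barrier moves by +10.7 kcal/mol and the pentafluorophenyl member's by +9.5 kcal/mol; the pentafluorophenyl member's barrier less the methoxy member's makes a gap of +2.9 kcal/mol before the change and of +1.7 kcal/mol after, a move of 1.2 kcal/mol.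

With 212 pairs of 169 reactions of this class counted, 10.8 kcal/mol is the median size of a barrier's move and 0.3 kcal/mol that of a gap's; eight of ten gaps move by 0.7 kcal/mol or less; the order that is called in electronic energy, in 99 pairs, stands in free energy in 86, is turned round in none and is too close to call in 13; the count holds this pair too.

Turning to a further pair of the class, the gap in electronic energy carries over to free energy as it is, within 0.7 kcal/mol in eight cases of ten; a barrier by itself moves by 10.8 kcal/mol in the median, at least twice as far as a gap (0.3 kcal/mol); none of these numbers says how accurate the harmonic treatment is.

This pair's own move of the gap, 1.2 kcal/mol, lies beyond the 0.7 kcal/mol of eight in ten; the order of the two holds, with the methoxy member the lower in electronic energy as in free energy.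

How often such an estimate holds was counted on some computed cases of the class; for further cases it may hold less often.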